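Notes for later. `N#C[c:12]1[n:7][cH:15][cH:3][nH:14]1>>N#C[C:12]1=[N:7][CH2:15][C-:3]=[NH+:14]1` is the first reaction, `O[N:9]([NH:1][N:6]=[O:11])[CH3:10]>>O[N-:9]/[NH+:1]=[N:6]\[O:11][CH3:10]` the second reaction. How close to each other do the barriers of the hydrogen shift on the cyano-imidazole ring and of the methyl shift from nitrogen to oxygen on the nitroso chain lie, in electronic energy at one end of the series and in free energy at the other?

The first reaction, structure by structure. The reactant `N#C[c:12]1[n:7][cH:15][cH:3][nH:14]1` is an imidazole, a five-membered ring with a cyano group on it. Going round: C12, N7, C15, C3, N14, back to C12. C12 carries the cyano group, which lies outside the ring and is drawn the same on both sides of the arrow. N7 is the ring nitrogen with no hydrogen; N14 is the one with a hydrogen. C15 and C3 are neighbours and each holds one hydrogen; the hydrogen on C3 is H3. What happens is a hop of H3 to the neighbouring carbon: C3-H3 breaks and C15-H3 forms. No other atom changes its partners. The product `N#C[C:12]1=[N:7][CH2:15][C-:3]=[NH+:14]1` keeps the ring of five and the cyano group. C15 now holds two hydrogens and has four single bonds, a methylene member of the ring. C3 has no hydrogen left and is drawn with a formal negative charge. N14, still with its hydrogen, is drawn with a formal positive charge, and the drawing puts a double bond between C3 and N14. A second double bond is drawn between C12 and N7. At the transition state three of the six named atoms form a ring, and a bond that changes lies outside it.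

The second reaction, same treatment. The reactant `O[N:9]([NH:1][N:6]=[O:11])[CH3:10]` is an open chain with no ring. N9 is the branching point: it carries a hydroxyl group, the methyl carbon C10 and the next nitrogen N1. N1 holds one hydrogen and is joined to N6, and N6 is doubly bonded to O11, which is the nitroso end. The methyl group leaves N9 and lands on the nitroso oxygen: C10-N9 breaks and C10-O11 forms. N6-O11 drops to a single bond. The three hydrogens of the methyl group travel with C10 and stay bonded to it throughout; the hydrogen on N1 and the one of the hydroxyl group stay put too. The product `O[N-:9]/[NH+:1]=[N:6]\[O:11][CH3:10]` has a methoxy group on N6 that was not there at the start. N9 keeps its hydroxyl group, has two partners where it had three, and is drawn with a formal negative charge. N1 keeps its hydrogen, is drawn with a formal positive charge and gets a double bond to N6 in the drawing.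

Alike, read off the drawings: in each reaction one bond breaks and one forms, a group moves within one molecule, and the product is drawn with one formal positive and one formal negative charge where the reactant had none. In both the positive charge sits on a nitrogen that holds a hydrogen. Different: the first reaction happens on a ring, the second on a chain. The first moves a bare hydrogen between two carbons that are direct neighbours; the second moves a whole methyl group from a nitrogen to an oxygen with two nitrogens in between. The negative charge ends on carbon in the first reaction and on nitrogen in the second. The bystander group is a cyano group in one and a hydroxyl group in the other. The ring is built of carbon and nitrogen, the chain backbone of nitrogen and oxygen with a single carbon at its end.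

Sorted by what moves and by the count of molecules, in the first reaction a hydrogen is among the atoms whose bonds form or break, in the second reaction none is; both start from one molecule and end as one.

Each barrier is counted from the minimum at the reactant end of the path; all stand at ωB97M-V/def2-TZVP on geometries from B3LYP-D3(BJ)/def2-SVP in the gas phase. A frequency calculation at B3LYP-D3(BJ)/def2-SVP gives the zero-point and thermal terms; the temperature is 298.15 K. The barrier of the first reaction, kind by kind, in kcal/mol: 65.5 (electronic energy), 62.3 (with zero-point energy), 62.2 (enthalpy), 62.3 (free energy, harmonic, 1 atm), 62.3 (free energy, low modes after Grimme, 1 M). For the second reaction, in kcal/mol: 64.8 in electronic energy, 63.1 with zero-point energy, 62.9 as an enthalpy, 63.4 as a free energy (harmonic, 1 atm), 63.3 as a free energy (low modes after Grimme, 1 M). Moving the standard state from 1 atm to 1 M leaves both free-energy barriers as they are: in each reaction one species goes in and one saddle point comes out. The low modes' treatment after Grimme moves the first reaction's barrier by 0.0 and the second's by -0.1 kcal/mol in the last step, apart from the standard state.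

For the hydrogen shift on the ring and the methyl shift along the chain, the two barriers lie within 1.0 kcal/mol of each other at both ends of the series, in electronic energy and in free energy (low modes after Grimme, 1 M). Ring hydrogen against chain methyl: zero-point energy shifts the first reaction's barrier by -3.2 and the second reaction's by -1.7 kcal/mol; 1.5 kcal/mol lies between the two steps, and the lower one is the first reaction's. Counting bonds to hydrogen off the drawings gives three on the imidazole and five on the chain, and above 2,500 cm-1 the first reaction has three modes in the reactant and two at the saddle point, the second five and five; in both the first count equals the number of bonds to hydrogen atoms. Of the imidazole's three bonds to hydrogen, C3-H3 is the one that breaks; the modes above 2,500 cm-1 move the first reaction's barrier by -4.8 and the second's by +0.6 kcal/mol: the first reaction's part is the lower by 5.4 kcal/mol; all other modes together move the first's by +1.6 and the second's by -2.3 kcal/mol. Hydrogen shift beside methyl shift, the zero-point step is the lower where a hydrogen is among the atoms whose bonds form or break, as in 79 of 100 pairs of this kind. The modes above 2,500 cm-1 are the stretches of the bonds to hydrogen; in the first reaction the one such bond that breaks has no stretch of that kind at the saddle point: it has become the motion over the barrier, which carries no zero-point energy: so the first reaction's barrier with zero-point energy falls. For the imidazole's family of shifts, among the 830 reactions from one molecule, where a hydrogen goes from carbon to carbon, the zero-point step has a median of -3.7 and its first and last tenth at -5.2 and -2.7 kcal/mol: the first reaction's, -3.2 kcal/mol, lies between these two tenths. Methyl migration along the chain has a family too, and the second reaction's zero-point step, -1.7 kcal/mol, lies between the first and the last tenth of the 5,257 reactions from one molecule with no hydrogen among the atoms whose bonds form or break: median -1.9, first and last tenth -3.3 and -0.8 kcal/mol.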